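When `COCC=S` meets the diene `C=CC1=CCCC1`, which end of the diene takes the sulfur, and which of the exo and endo arrangements comes to the lowest barrier? One of the four paths, as drawn, is `C1C[C:1]([CH:6]=[CH2:7])=[CH:4]C1.COC[CH:3]=[S:2]>>COC[C@@H:3]1[C@H:4]2CCC[C:1]2=[CH:6][CH2:7][S:2]1`. The diene runs C4, C1, C6, C7: C4 is a ring carbon and C7 is the methylene end of the vinyl arm. The other molecule brings C3 and S2, joined by a double bond. Two new bonds form, and a ring of six atoms closes. In the drawn product, C1-C6 rises to a double bond, while C4-C1, C6-C7 and C3-S2 each drop to a single bond.

The fork lies in the pairing of the ends. In the exo sulfur at less-substituted end path and the endo sulfur at less-substituted end path, C7-S2 and C4-C3 form. In the exo sulfur at more-substituted end path and the endo sulfur at more-substituted end path, C4-S2 and C7-C3 form. The former pair leads to `COC[C@H]1SCC=C2CCC[C@@H]21` and `COC[C@H]1SCC=C2CCC[C@H]21`, the latter to `COC[C@H]1CC=C2CCC[C@@H]2S1` and `COC[C@H]1CC=C2CCC[C@H]2S1`.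

What do the saddle points look like, and what barrier does each path have from the common zero? With sulfur going to C7, the exo path shows C4-C3 at 2.33 Å and C7-S2 at 2.53 Å at the transition state of the exo sulfur at less-substituted end path. Its endo partner path shows C4-C3 at 2.28 Å and C7-S2 at 2.54 Å at the transition state of the endo sulfur at less-substituted end path. With sulfur going to C4, the exo path shows C7-C3 at 2.31 Å and C4-S2 at 2.57 Å at the transition state of the exo sulfur at more-substituted end path. The endo path of that pair shows C7-C3 at 2.29 Å and C4-S2 at 2.64 Å at the transition state of the endo sulfur at more-substituted end path.

By bond order is meant the Wiberg bond order in the IAO basis, by charge the IAO charge, at B3LYP-D3(BJ)/def2-SVP. The pair with sulfur going to C7 carries -0.07 e on S2 at the transition state of the exo sulfur at less-substituted end path and -0.10 e on S2 at the transition state of the endo sulfur at less-substituted end path. The pair with sulfur going to C4 carries -0.09 e on S2 at the transition state of the exo sulfur at more-substituted end path and -0.12 e on S2 at the transition state of the endo sulfur at more-substituted end path.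

Now the energies. Unless something else is named, an energy here is an electronic energy at ωB97M-V/def2-TZVP on geometries from B3LYP-D3(BJ)/def2-SVP in the gas phase and a barrier is counted from the separated molecules. All four paths start from the same separated molecules, and in rising order of the barrier in electronic energy above the separated molecules at ωB97M-V/def2-TZVP//B3LYP-D3(BJ)/def2-SVP in the gas phase: the endo sulfur at more-substituted end path, 6.1 kcal/mol; the endo sulfur at less-substituted end path, 7.3 kcal/mol, and the exo sulfur at more-substituted end path, 7.4 kcal/mol, and the exo sulfur at less-substituted end path, 8.1 kcal/mol, about the same. For the two endo paths, the barrier in electronic energy above the separated molecules at ωB97M-V/def2-TZVP//B3LYP-D3(BJ)/def2-SVP in the gas phase of the endo sulfur at less-substituted end path lies 1.2 kcal/mol above that of the endo sulfur at more-substituted end path. On this pair the calculation finds that the endo sulfur at more-substituted end path is favoured over the endo sulfur at less-substituted end path, of the paths computed. Across the fork in pairing, the barrier in electronic energy above the separated molecules at ωB97M-V/def2-TZVP//B3LYP-D3(BJ)/def2-SVP in the gas phase of the endo sulfur at more-substituted end path lies 2.0 kcal/mol below that of the exo sulfur at less-substituted end path. Between the two paths that put sulfur on C4, the barrier in electronic energy above the separated molecules at ωB97M-V/def2-TZVP//B3LYP-D3(BJ)/def2-SVP in the gas phase of the exo sulfur at more-substituted end path lies 1.3 kcal/mol above that of the endo sulfur at more-substituted end path. The series as a whole spans a range of 2.0 kcal/mol between the lowest and the highest value of the barrier in electronic energy above the separated molecules at ωB97M-V/def2-TZVP//B3LYP-D3(BJ)/def2-SVP in the gas phase in the series.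

What sets the saddle points apart? As for their place on the path, the transition state is early in all four paths. How do the two new bonds stand against each other on the exo paths? C7-S2 and C4-C3 are about equally far along at the transition state of the exo sulfur at less-substituted end path. Likewise, at the transition state of the exo sulfur at more-substituted end path, C7-C3 and C4-S2 are about equally far along.

Now the products. For sulfur on C7 there is a reaction energy on the exo sulfur at less-substituted end path of -44.1 kcal/mol in electronic energy between the separate, relaxed molecules of the two sides at ωB97M-V/def2-TZVP//B3LYP-D3(BJ)/def2-SVP in the gas phase. Beside it stands a reaction energy on the endo sulfur at less-substituted end path of -43.1 kcal/mol in electronic energy between the separate, relaxed molecules of the two sides at ωB97M-V/def2-TZVP//B3LYP-D3(BJ)/def2-SVP in the gas phase. For sulfur on C4 there is a reaction energy on the exo sulfur at more-substituted end path of -44.4 kcal/mol in electronic energy between the separate, relaxed molecules of the two sides at ωB97M-V/def2-TZVP//B3LYP-D3(BJ)/def2-SVP in the gas phase. Next comes a reaction energy on the endo sulfur at more-substituted end path of -44.4 kcal/mol in electronic energy between the separate, relaxed molecules of the two sides at ωB97M-V/def2-TZVP//B3LYP-D3(BJ)/def2-SVP in the gas phase.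

The endo paths also carry values from the geometry calculation itself, for the reader to set beside their gap. The one with sulfur going to C4 has a barrier of -0.7 kcal/mol in electronic energy above the separated molecules at B3LYP-D3(BJ)/def2-SVP in the gas phase on the endo sulfur at more-substituted end path. The one with sulfur going to C7 has a barrier of -0.1 kcal/mol in electronic energy above the separated molecules at B3LYP-D3(BJ)/def2-SVP in the gas phase on the endo sulfur at less-substituted end path.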